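`Fc1ccc([C:7]#[N+:4][CH2-:3])cc1.COC(=O)OC[C:9]#[CH:2]>>COC(=O)OC[C:9]1=[CH:2][CH2:3][N:4]=[C:7]1c1ccc(F)cc1`

`Fc1ccc([C:7]#[N+:4][CH2-:3])cc1.c1cc(C[C:9]#[CH:2])co1>>Fc1ccc([C:7]2=[N:4][CH2:3][CH:2]=[C:9]2Cc2ccoc2)cc1`

The two reactions drawn here belong to one class: read from left to right, each is a 1,3-dipolar cycloaddition of a nitrile ylide to an alkyne.

One thing changes between the two drawings: the group hanging off the alkyne's methylene carbon, a methoxycarbonyloxy group in the methoxycarbonyloxy member and a furan ring in the 3-furyl member. Note its position: the methylene stands on C9, so the changed group is on neither reacting atom but one carbon removed from C9. In the methoxycarbonyloxy member an oxygen ties the group to that methylene, and the carbonyl carbon beyond it carries a methoxy group. In the 3-furyl member a ring carbon of the furan binds the methylene directly.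

The ylide is the same molecule in both: a para-fluorophenyl ring on C7, C7 triple-bonded to N4 as drawn, and N4 joined to the methylene end C3. Formal charges: plus on N4, minus on C3. The alkyne is terminal, with the hydrogen on C2.

Bonds, same for both members: C7-C9 forms and C3-C2 forms, and no bond breaks as drawn. C9-C2, a triple bond in the alkyne, is a double bond in the product.

Each product has one five-membered ring containing one nitrogen and no formal charges. Going round it: C7 double-bonded to N4, then C3 as a ring methylene, then C2 double-bonded to C9, which closes back to C7. The aryl ring remains on C7, and C9 keeps the substituted methylene.

The kind of energy and the level stay the same throughout: electronic energy, at B3LYP-D3(BJ)/def2-SVP; which barrier is the lower is said only for gaps over 1.0 kcal/mol; one set of geometries, from the gas phase, serves both media; the zero of both barriers is the separated molecules.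

In the gas phase the calculation gives 2.5 kcal/mol for the methoxycarbonyloxy member and 3.7 kcal/mol for the 3-furyl member: the two lie 1.2 kcal/mol apart, and the methoxycarbonyloxy member has the lower barrier.

The methoxycarbonyloxy member's barrier stands at 3.5 kcal/mol and the 3-furyl member's at 5.7 kcal/mol in a conductor-like polarizable continuum model of acetonitrile; the methoxycarbonyloxy member's is the lower by 2.2 kcal/mol.

The change from the gas phase to the conductor-like model of acetonitrile moves the methoxycarbonyloxy member's barrier by +1.0 kcal/mol and the 3-furyl member's by +2.0 kcal/mol; the gap between the two, counted as the 3-furyl member's barrier less the methoxycarbonyloxy member's, changes from +1.2 kcal/mol to +2.2 kcal/mol, by 1.0 kcal/mol.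

With 136 pairs of 153 reactions of this class counted, 1.8 kcal/mol is the median size of a barrier's move and 0.5 kcal/mol that of a gap's; eight of ten gaps move by 0.9 kcal/mol or less; 99 of the pairs have a gap that is called in the gas phase: in the conductor-like model of acetonitrile the order is kept in 89 of these, turned round in none and too close to call in 10; the count holds this pair too.

Should a further pair of this class come up, take the gap in the gas phase as the estimate of the gap in the conductor-like model of acetonitrile, usually to within 0.9 kcal/mol; a barrier by itself moves by 1.8 kcal/mol in the median, at least twice as far as a gap (0.5 kcal/mol); these numbers are on the change of medium alone, not on how true the continuum model is.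

This pair's own move of the gap, 1.0 kcal/mol, lies beyond the 0.9 kcal/mol of eight in ten; the methoxycarbonyloxy member has the lower barrier in the gas phase and in the conductor-like model of acetonitrile alike: the order holds.

How often such an estimate holds was counted on some computed cases of the class; for further cases it may hold less often.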